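Start with what sits at the reacting atoms, here in the labelled reaction as it is drawn: `CC(=O)Oc1ccc([C:5]#[N+:3][S-:7])cc1.[CH:6]#[CH:9]>>CC(=O)Oc1ccc(-[c:5]2[n:3][s:7][cH:9][cH:6]2)cc1`. The step drawn here, read from left to right, is a 1,3-dipolar cycloaddition of a nitrile sulfide to an alkyne. Take the left-hand side, and look at `CC(=O)Oc1ccc([C:5]#[N+:3][S-:7])cc1`. What does C5 carry? It is bonded to a benzene ring, and it has a triple bond to N3. N3 bears the formal plus charge, and S7, its terminal neighbour, bears the formal minus charge, with nothing further attached. Opposite C5 on that benzene ring, in the para position, you find an acetoxy group, an ester joined to the ring through oxygen. The other molecule, `[CH:6]#[CH:9]`, is acetylene: C6 and C9 are joined by a triple bond, and each carries one hydrogen and nothing else.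

Now the right-hand side, a single molecule, `CC(=O)Oc1ccc(-[c:5]2[cH:6][cH:9][s:7][n:3]2)cc1`. You see a new five-membered ring, and the drawing has no formal charges on it. Which atoms make up that ring? Going round, you meet C5, N3, S7, C9 and C6, and C5 is the ring carbon with the benzene ring on it. What is new? Two bonds: C5-C6 forms between that carbon and one acetylene carbon, and S7-C9 forms between sulfur and the other. What is gone? No bond is lost outright. C5-N3 and C6-C9 are each drawn triple on the left, and on the right each is a bond inside the new ring.

The geometries come from B3LYP-D3(BJ)/def2-SVP and stay the same at both levels; reaction energies are differences between the separate, relaxed molecules of the two sides; the comparison is of electronic energies in the gas phase. From M06-2X/def2-TZVP to ωB97M-V/def2-TZVP this step's reaction energy goes from -82.4 kcal/mol to -88.3 kcal/mol; the shift is -5.9 kcal/mol. Among the 396 steps counted for this class, the same change of level shifts the reaction energy by -6.8 kcal/mol in the median, by -7.8 kcal/mol to -5.9 kcal/mol in eight of ten; among those counted, this step lies at the upper end of that span. Given a further step of the class, its reaction energy at M06-2X/def2-TZVP less 6.8 kcal/mol stands for the one at ωB97M-V/def2-TZVP, usually to within 1.0 kcal/mol (how far that span reaches from its median); the margin is on the shift between the two levels alone, not on how accurate either level is. Worked on this step, -82.4 kcal/mol less 6.8 kcal/mol makes -89.2 kcal/mol; the calculation at ωB97M-V/def2-TZVP has -88.3 kcal/mol, a gap of 0.9 kcal/mol, inside the margin.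

How often such an estimate holds was counted on some computed cases of the class; for further cases it may hold less often.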